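The reaction `CN(C)c1c[c:11]([O:4][CH2:6][CH:8]=[CH2:9])[cH:2][cH:3][cH:5]1>>CN(C)C1=C[C:11](=[O:4])[C@H:2]([CH2:9][CH:8]=[CH2:6])[CH:3]=[CH:5]1` asks for one new bond, C2-C9, and for the loss of one old bond, O4-C6. The reactant is an allyl aryl ether. O4 links the ring carbon C11 to the methylene carbon C6 of the allyl group, and the chain runs on through C8 to the terminal carbon C9, with its double bond between C8 and C9. The benzene ring carries a dimethylamino group meta to C11. Two ring carbons next to C11 bear hydrogen; the step as drawn uses C2, the one para to the carbon with the dimethylamino group, and leaves alone the one lying between the two substituents. Read along the connections, C2, C11, O4, C6, C8 and C9 make an open chain of six atoms. C2-C9 forms between its two ends, and O4-C6, the middle bond of the chain, breaks. The product `[CH2:6]=[CH:8][CH2:9][C@@H:2]1[CH:3]=[CH:5]C(N(C)C)=C[C:11]1=[O:4]` is a cyclohexadienone with an allyl group on C2. C11-O4 rises to a double bond, the carbonyl of the ketone. C6-C8 rises to a double bond and C8-C9 drops to a single bond, so the allyl group is now bound through C9, and C6 has become its terminal alkene carbon. C2-C11 drops to a single bond, and C2 turns into a saturated stereocentre that keeps its hydrogen. The change reaches beyond the chain: C2-C3 drops to a single bond and C3-C5 rises to a double bond. The second double bond of the product ring lies between the carbon with the dimethylamino group and its unlabelled neighbour next to C11. The transition state holds C2, C11, O4, C6, C8 and C9 in a six-membered ring of chair shape, and C3 and C5 stand outside it.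

Energies are electronic, at B3LYP-D3(BJ)/def2-SVP; the barrier is counted from the minimum at the reactant end of the path; each number in a solvent rests on single points at the gas-phase geometries and is set against the gas phase; 0.5 kcal/mol or less counts as about the same. For this step the calculation finds a barrier of 32.5 kcal/mol in the gas phase. In the conductor-like model acetonitrile lowers the barrier by 1.8 kcal/mol and toluene lowers it by 1.0 kcal/mol. In SMD acetonitrile lowers the barrier by 1.1 kcal/mol and toluene lowers it by 0.6 kcal/mol. For acetonitrile SMD leaves the barrier 0.7 kcal/mol above the conductor-like model's, the larger of the two gaps between the models. By charge is meant the IAO charge. The labelled atoms are C2, C3, C5 and C11 of the ring, the ether oxygen O4, and C6, C8 and C9 of the allyl group, and at them C2-C9 forms, O4-C6 breaks, C11-O4, C6-C8 and C3-C5 rise to double bonds, and C2-C11, C8-C9 and C2-C3 drop to single bonds. Signs aside, the labelled atoms bear 0.18 e more charge at the transition state than at the reactant end of the path. Take 100 steps computed alike whose labelled atoms bear over 0.10 e more charge, signs aside, at the transition state: acetonitrile in the conductor-like model lowers the barrier in 64 of them, leaves it about the same in 21 and raises it in 15; this step is among the 64 with the lower barrier; in SMD acetonitrile lowers this step's barrier.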